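Let us start at the board with what sits on the reacting atoms in `O=[N+]([O-])c1ccc([C:9](=[O:3])/[CH:2]=[CH:4]\[O:8][SiH3:1])cc1>>O=[N+]([O-])c1ccc(/[C:9]([O:3][SiH3:1])=[CH:2]/[CH:4]=[O:8])cc1`. On the left, O8 carries a silyl group with three hydrogens on silicon, and O8 is joined to C4. C4 bears one hydrogen and is double-bonded to C2. C2 links to the carbonyl carbon C9, which holds O3 and also carries a benzene ring with a nitro group in the para position. The step drawn here, read from left to right, is a 1,5-shift of a silyl group between the two oxygens of a silyl enol ether of a 1,3-dicarbonyl compound.

Which bonds have to change? O3-Si1 forms and O8-Si1 breaks. Along the chain, C9-C2 rises to a double bond and C2-C4 drops to a single bond. C4-O8 rises to a double bond and O3-C9 drops to a single bond. So the ketone at C9 becomes a silyl enol ether, and the end at C4 becomes an aldehyde.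

What would one expect from these structures alone? The forecaster pictured silicon bonded partly to both oxygens in one cyclic transition state. The forecaster reasoned that the nitrophenyl group on C9 would pull electron density from the ketone and make O3 a weaker donor toward silicon than O8. The forecaster concluded that O8-Si1 would be slightly further along than O3-Si1 at the transition state. It expected O8-Si1 to be stretched appreciably, and it expected O3-Si1 to stay a little longer than a finished bond. The forecaster argued that the ring would lose some conjugation with the carbonyl as C9 becomes the enol carbon, and that this should keep the forward barrier up.

Take the two ends of the path: they have O8-Si1 at 1.72 Å at the reactant end of the path and O3-Si1 at 1.72 Å at the product end of the path. Now we walk to the top of the path. The optimised structure has 1.91 Å for O3-Si1 and 1.90 Å for O8-Si1 at the transition state. The forecast of 1.95 Å for O3-Si1 was 0.04 Å too long, which counts as a hit. For the breaking bond, the forecast of 1.90 Å for O8-Si1 was exactly right, which counts as a hit.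

How far has each bond come? The bond orders are of Wiberg's kind, in the IAO basis and the charges are IAO charges, at B3LYP-D3(BJ)/def2-SVP. O3-Si1 stands at 61% of its change in bond order at the transition state, and O8-Si1 stands at 39% of its change in bond order. The silicon contacts carry an O3-Si1 bond order of 0.46 and an O8-Si1 bond order of 0.47. On average the two forming and breaking bonds stand at 50% of their change in bond order. The blind forecast that O8-Si1 would be further along than O3-Si1 at the transition state has the numbers leaning against it: they put O3-Si1 ahead, though not by enough on every measure for a firm call.

What about the carbon chain? It carries a C9-C2 bond order of 1.33 at the transition state and a C2-C4 bond order of 1.39. The two carbon-oxygen bonds carry a C4-O8 bond order of 1.43 and an O3-C9 bond order of 1.38.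

Where does all this place the saddle point on the path? This is a central transition state, and the path runs in one stage.

How high is the climb? Barriers are counted from the minimum at the reactant end of the path; unless something else is named they are given in electronic energy, in the gas phase, at ωB97M-V/def2-TZVP//B3LYP-D3(BJ)/def2-SVP. For this step the calculation arrives at a barrier of 6.1 kcal/mol in electronic energy above the minimum at the reactant end of the path at ωB97M-V/def2-TZVP//B3LYP-D3(BJ)/def2-SVP in the gas phase. The blind forecast of 18.0 kcal/mol for the barrier in electronic energy above the minimum at the reactant end of the path at ωB97M-V/def2-TZVP//B3LYP-D3(BJ)/def2-SVP in the gas phase was 11.9 kcal/mol too high. Where does the step end? We close the board with a 1.1 kcal/mol reaction energy in electronic energy between the minima at the two ends of the path at ωB97M-V/def2-TZVP//B3LYP-D3(BJ)/def2-SVP in the gas phase.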